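Start with the alkene as drawn, `C/[CH:2]=[CH:3]\Cl`: a methyl group sits on C2 and a chlorine on C3, right on the two carbons that take up the oxygen. The oxidant of the 4-cyanophenyl member is `N#Cc1ccc([C:6](=[O:10])[O:8][OH:5])cc1`, and that of the 4-chlorophenyl member is `Clc1ccc([C:6](=[O:10])[O:8][OH:5])cc1`. Both carry the same atoms at the working end: O10 double-bonded to C6, then O8 and O5 in a row, with H5 on O5. The one change is the group on C6, a benzene ring with a cyano group at its far end in one member and a chlorine at its far end in the other. The changed group stands across the ring from C6, and C6 keeps its neighbours as drawn.

For the 4-cyanophenyl member the reaction is drawn as `C/[CH:2]=[CH:3]\Cl.N#Cc1ccc([C:6](=[O:10])[O:8][OH:5])cc1>>C[C@H:2]1[C@@H:3](Cl)[O:5]1.N#Cc1ccc([C:6]([OH:10])=[O:8])cc1`. O5 goes over to the alkene: C2-O5 and C3-O5 form, so a ring closes on C2 and C3. In the same step O5-O8 breaks, O5-H5 breaks and H5-O10 forms.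

The forecaster reasoned that the alkene would be the nucleophile and the oxidant the electrophile. It expected electron withdrawal on the ring to make O5 more electrophilic and to help the leaving acid fragment. The forecaster judged the cyano group the stronger withdrawer of the two, and it expected the 4-cyanophenyl member to have the lower barrier. The forecaster reasoned that a group on a remote ring would pass on an attenuated effect, and it judged the gap between the members from that.

Unless something else is named, barriers are counted from the separated molecules and given in electronic energy, in the gas phase, at ωB97M-V/def2-TZVP//B3LYP-D3(BJ)/def2-SVP. On the order of the two members, the blind forecast that the 4-cyanophenyl member would have the lower barrier holds: the barrier in electronic energy above the separated molecules at ωB97M-V/def2-TZVP//B3LYP-D3(BJ)/def2-SVP in the gas phase for the 4-cyanophenyl member, 23.7 kcal/mol, is lower than that for the 4-chlorophenyl member, 25.0 kcal/mol. The blind forecast of 1.5 kcal/mol for the gap by which the 4-cyanophenyl member would lie below the other, both barriers taken in electronic energy above the separated molecules at ωB97M-V/def2-TZVP//B3LYP-D3(BJ)/def2-SVP in the gas phase, came out 0.2 kcal/mol too large, which counts as a hit. In the calculation, the barrier in electronic energy above the separated molecules at ωB97M-V/def2-TZVP//B3LYP-D3(BJ)/def2-SVP in the gas phase of the 4-cyanophenyl member lies 1.3 kcal/mol below that of the 4-chlorophenyl member.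

Now the transition state of each member. The bond orders are of Wiberg's kind, in the IAO basis, at B3LYP-D3(BJ)/def2-SVP. The transition state is early in both members.

The changed group sits on the acid half of the oxidant, and O5-O8 is the link between that half and O5. That is the bond to ask about next. O5-O8 is further along than C3-O5 at the transition state of the 4-cyanophenyl member, and at the transition state of the 4-cyanophenyl member, H5-O10 is less advanced than O5-O8. At the transition state of the 4-chlorophenyl member, C3-O5 is less advanced than O5-O8, and at the transition state of the 4-chlorophenyl member, H5-O10 is less advanced than O5-O8.

Then H5, which goes from O5 to O10 in the same step. At the transition state of the 4-cyanophenyl member, O5-O8 is further along than O5-H5, and at the transition state of the 4-cyanophenyl member, C2-O5 is further along than O5-H5. At the transition state of the 4-chlorophenyl member, O5-H5 is less advanced than C2-O5, and at the transition state of the 4-chlorophenyl member, H5-O10 and O5-H5 are about equally far along.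

On the alkene side, the two carbons still have to be set against the hydrogen transfer. C3-O5 is further along than O5-H5 at the transition state of the 4-cyanophenyl member, and at the transition state of the 4-cyanophenyl member, H5-O10 is less advanced than C2-O5. C3-O5 is further along than H5-O10 at the transition state of the 4-chlorophenyl member, and at the transition state of the 4-chlorophenyl member, C2-O5 is further along than H5-O10.

Setting the two members side by side, the two members are about the same in the mean share of their change in bond order that the several forming and breaking bonds have made, the share of its change in bond order that C2-O5 has made, the share of its change in bond order that C3-O5 has made, the share of its change in bond order that H5-O10 has made, the share of its change in bond order that O5-H5 has made, the share of its change in bond order that O5-O8 has made and the synchronicity, all at the transition state.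

The step ends at the epoxide `C[C@@H]1O[C@@H]1Cl` and the acid `N#Cc1ccc(C(=O)O)cc1` for the 4-cyanophenyl member. For the energy of the whole step, the reaction energy in electronic energy between the separate, relaxed molecules of the two sides at ωB97M-V/def2-TZVP//B3LYP-D3(BJ)/def2-SVP in the gas phase for the 4-chlorophenyl member, -51.8 kcal/mol, and that for the 4-cyanophenyl member, -52.2 kcal/mol, are about the same.

One more look, at the level used for the geometries: the barrier in electronic energy above the separated molecules at B3LYP-D3(BJ)/def2-SVP in the gas phase for the 4-chlorophenyl member, 13.1 kcal/mol, is higher than that for the 4-cyanophenyl member, 11.9 kcal/mol.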